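`[Pd:6](<-[P:5](c1ccccc1-c1ccccc1)(C(C)(C)C)C(C)(C)C)([Br:3])[CH2:4][CH2:1]c1ccc(cc1C(F)(F)F)CNC(=O)Cc1c([nH]nc1C)C`

The aryl ring with its trifluoromethyl group, the amide chain and the pyrazole ring stay untouched on both sides of this step, and Pd6 keeps P5 and Br3 throughout. The step is `[Pd:6](<-[P:5](c1ccccc1-c1ccccc1)(C(C)(C)C)C(C)(C)C)([Br:3])[CH2:4][CH2:1]c1ccc(cc1C(F)(F)F)CNC(=O)Cc1c([nH]nc1C)C>>[PdH:6]<-1([Br:3])(<-[CH2:4]=[CH:1]1c1c(cc(CNC(Cc2c(C)n[nH]c2C)=O)cc1)C(F)(F)F)<-[P:5](C(C)(C)C)(c1c(-c2ccccc2)cccc1)C(C)(C)C`. The drawing shows a beta-hydride elimination at palladium. In the drawing Pd6-H1 forms while C1-H1 breaks; C1 joins Pd6 as part of the bound alkene. Energies and structures stem from OrbMol v2, which is a neural network potential. The ligands on Pd6 at the start include a biphenylyl di-tert-butylphosphine and bromide. C4 is a methylene bonded to Pd6 and to C1, and C1 carries the aryl ring directly, with the trifluoromethyl group on the neighbouring ring carbon and the amide chain on the ring carbon at the para position. That chain runs from a methylene through the amide nitrogen and carbonyl to a second methylene, which ends on a five-membered ring holding two adjacent nitrogens and two methyl groups. Though it is not drawn, at the start H1 and C1 are already held by Pd6, an agostic contact. On Pd6, C4 lies opposite P5 at the start and the former H1 opposite Br3 at the end, and no rearranged form was calculated.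

Given the structures, the kind of step and a remark on the starting form, and no number, the forecaster reasoned that the side-on hold had already paid for much of the reorganisation, leaving only a small rotation and a further slide of H1 onto Pd6, and it looked for a low barrier. It took the carbon and phosphorus donors facing each other across the metal as a poor arrangement that raised the start and eased as the alkyl became an alkene, with the new hydride landing in the best place, facing the weak donor bromide. It judged that the electron-withdrawing trifluoromethyl group left the benzylic H1 somewhat less hydridic and added a little to the barrier, while the same ring made the alkene a better acceptor and a weaker donor. The ortho group, it reasoned, turned the ring out of conjugation, and the bulky phosphine crowded the alkene and limited its hold on the metal, although that bulk also favoured the flatter alkene over the alkyl. Trading a carbon–hydrogen bond for a metal hydride and an alkene bond looked mildly uphill to the forecaster. It pictured a late saddle point, with Pd6-H1 almost at its hydride length and C1-H1 well stretched.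

The calculation joined the start to the end through a single saddle point, and the geometries come first. At the start C1-H1 is 1.21 Å, at the saddle point 1.60 Å. Pd6-H1 passes from 1.54 Å in the transition state to 1.50 Å at the end. The guess for C1-H1 in the transition state, 1.50 Å, turned out 0.10 Å too short, and on Pd6-H1 at the transition state the forecaster gave 1.60 Å, which is 0.06 Å too long. The other contacts around the metal move as well. Pd6-C1 passes from 2.29 Å at the start to 2.25 Å in the transition state. Pd6-C4 moves from 2.02 Å through 2.14 Å at the saddle point to 2.35 Å. Pd6-P5 moves from 2.43 Å at the start to 2.36 Å at the saddle and to 2.30 Å at the end. Pd6-Br3 runs from 2.48 Å through 2.54 Å in the transition state to 2.58 Å. C4-C1 runs from 1.48 Å at the start to 1.40 Å in the transition state and to 1.36 Å at the end. The angle P5-Pd6-H1 is 86° at the saddle point and 73° at the end.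

The energies come next. OrbMol v2 approximates ωB97M-V/def2-TZVPD, and a small network taught at that level on like steps corrected its electronic energies. Electronic energies include no zero-point energy, while a hydrogen moves in this step. The zero is the starting minimum, with gas-phase electronic energy. The step has a 1.6 kcal/mol barrier. The barrier comes from a single initial conformer. On the barrier the forecaster named 5.0 kcal/mol, which is 3.4 kcal/mol too high. Counted from the start, the final form is 2.3 kcal/mol lower. For end minus start the forecast stood at 3.0 kcal/mol, 5.3 kcal/mol too high. In one direction, forward or back, the barrier lies near the method's error.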